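Faced with `n1(nnc(-c2ccc([C:6]#[CH:1])c(c2)F)c1)CCNc1c2ccc(Cl)cc2ncc1.c1c([N:4]=[N+:8]=[N-:3])ccc(OC)c1>>c1(cn(CCNc2c3ccc(cc3ncc2)Cl)nn1)-c1ccc(-[c:6]2[cH:1][n:3][n:8][n:4]2-c2ccc(OC)cc2)c(c1)F`, the forecaster pictured a concerted and asynchronous event, with both new bonds growing in a single transition state. The forecaster was shown the structures, the bonds that change, the method and the questions, but no number.

The forecaster reasoned that neither partner was strongly activated. It thought the methoxy group should slightly raise the donor orbital of the azide. It also thought the ortho fluorine and the para triazole should make the aryl alkyne mildly electron-poor, and it expected this to lower the barrier only modestly. The forecaster reasoned that much of the cost would lie in bending both the azide and the alkyne. The forecaster argued that the way the barrier is counted would matter too. Two large partners should stack and gain dispersion stabilisation, and not all of that should be kept at the saddle point. It concluded that this would push the barrier above the value counted from separated molecules. The forecaster judged that the ortho fluorine beside C6 and the forced twist between the two aryl groups would add a small penalty in this orientation.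

For the geometry, the forecaster expected the asynchrony to favour the terminal end. It reasoned that C1-N3 should be the shorter of the two forming bonds because N3 would meet a bare terminal carbon. It also reasoned that developing positive character at C6 would be stabilised by its aryl group. The forecaster expected C6-N4 to be the longer bond because it would join two substituted centres, with the anisyl and fluoroaryl groups pressing against each other.

The reaction is a cycloaddition of an azide to a terminal alkyne that gives the 1,5-triazole.

The source of the structures and energies is OrbMol v2, a neural network potential. The potential aims to copy ωB97M-V/def2-TZVPD. Energies and geometries both carry a correction from a small network trained on similar steps at the potential's target DFT level.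

Energies are gas-phase electronic energy, measured from the complex of both partners.

The calculation returns a 27.5 kcal/mol barrier; the blind forecast of 24.0 kcal/mol for the barrier ended up 3.5 kcal/mol too low. Just one starting arrangement and conformer of the partners was followed.

The step comes with an energy of reaction of -59.9 kcal/mol, between the path's two minima.

GFN2-xTB gave charges and Wiberg bond orders.

The saddle point carries a bond order of 0.33 for C1-N3 in the transition state and a bond order of 0.21 for C6-N4. Among the bonds that the partners bring with them, the same structure has a bond order of 2.51 for C1-C6, a bond order of 1.44 for N4-N8 and a bond order of 2.04 for N8-N3.

C1-N3 and C6-N4 are the new bonds of the triazole ring. In the product N4 carries the anisyl group, C6 the fluorinated aryl ring and C1 its hydrogen. That structure has C1-N3 measuring 1.35 Å at the path's product end and C6-N4 at 1.36 Å at the path's end.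

The optimised transition state has a C1-N3 distance of 2.05 Å in the transition state. The guess of 2.05 Å for C1-N3 was right to the printed digit. The same structure has a C6-N4 separation of 2.19 Å in the transition structure. On this distance, the forecast of 2.26 Å for C6-N4 turned out 0.07 Å too long.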